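The reaction as drawn is `CC(C)(C)S(=O)(=O)[N:5]=[S@@:6](C)[CH2:2][CH3:8]>>[CH2:8]=[CH2:2].CC(C)(C)S(=O)(=O)[NH:5][S:6]C`. The reactant `[CH3:8][CH2:2][S@:6](C)=[N:5]S(=O)(=O)C(C)(C)C` carries a tert-butylsulfonyl group on N5, and a methyl group and an ethyl group on S6, the ethyl group being joined through C2. The step drawn here, read from left to right, is a syn elimination of a sulfilimine over five centres, the nitrogen taking the beta hydrogen, giving an alkene and a sulfenamide. N5 is drawn with a double bond to S6 and a single bond to the sulfonyl sulfur, which bears two oxygens. In the ethyl group, C2 is a methylene carbon bonded to S6, and C8 is the methyl end, with H8 as one of its three hydrogens. H8 passes from C8 to N5: the H8-C8 bond breaks and the H8-N5 bond forms. The C2-S6 bond also breaks, and the two carbons leave as the alkene `[CH2:8]=[CH2:2]`, in which C8-C2 rises to a double bond. In the sulfenamide `C[S:6][NH:5]S(=O)(=O)C(C)(C)C`, N5 carries the former H8, the sulfonyl group and S6, and its bond to S6 is drawn single. S6 is a stereocentre as drawn in the reactant; in the sulfenamide it has two neighbours, N5 and the methyl carbon. Every structure stays as optimised in the gas phase; a solvent model changes the energy alone; barriers are heights above the reactant at its lowest located minimum; the barriers told here are electronic energies, all at B3LYP-D3(BJ)/def2-SVP. This step's barrier stands at 25.2 kcal/mol in the gas phase and at 26.0 kcal/mol in a conductor-like polarizable continuum model of toluene: the change of medium shifts the barrier by +0.8 kcal/mol. Taking the 75 counted steps of the class together, this change of medium moves the barrier by +1.7 kcal/mol in the median; +0.7 kcal/mol to +2.5 kcal/mol covers eight of ten steps; this step is one of the counted; it lies within that span. When a further step of the class is taken up, the barrier in the conductor-like model of toluene is estimated as the one in the gas phase plus 1.7 kcal/mol; the margin on that is 1.0 kcal/mol, the span's greatest distance from the median; such a margin leaves the continuum model's own error aside; at 1.0 kcal/mol the margin is over half of the median's 1.7 kcal/mol: the rule says which way the barrier shifts rather than how far. On the present step 25.2 kcal/mol plus 1.7 kcal/mol comes out at 26.9 kcal/mol; the barrier computed in the conductor-like model of toluene is 26.0 kcal/mol, a distance of 0.9 kcal/mol, inside the margin; with nothing added the gap would be 0.8 kcal/mol: on this step the rule does worse than leaving the barrier as it is. With the geometries unchanged, a better level, ωB97M-V/def2-TZVP, gives this step a gas-phase barrier of 34.3 kcal/mol.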